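`COC(=O)[C:5](/[CH:4]=[N:2]/C1CC1)=[N+:9]=[N-:7]`

Which groups sit on the reacting atoms? C5 carries a methyl ester group and the diazo group, whose nitrogens are N9, bound to C5, and N7 at the terminus. Next to C5 stands C4, a carbon with one hydrogen, doubly bonded to N2, and N2 carries a cyclopropyl group. As drawn, N9 bears a formal positive charge and N7 a formal negative one. The step is drawn as `COC(=O)[C:5](/[CH:4]=[N:2]/C1CC1)=[N+:9]=[N-:7]>>COC(=O)[c:5]1[cH:4][n:2](C2CC2)[n:7][n:9]1`.

How are these atoms linked? They form an open chain: N2, C4, C5, N9, N7. Its two ends are N2 and N7, and a new bond between them closes a ring. The ester group and the three-membered cyclopropyl ring stand outside this chain, as substituents on C5 and N2.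

Which bonds change on the way to the product? N2-N7 forms. With the ring written in localised bonds, C4-C5 rises to a double bond, and N2-C4 and C5-N9 drop to single bonds.

What does each atom have around it in the product? N2 has three neighbours: the cyclopropyl group, C4 and N7. N7 has two, N2 and N9, where the open chain gave it only N9. C4 still holds its hydrogen, and C5 still holds the ester group. N9 stays between C5 and N7. The ring has five atoms, two carbons and three nitrogens, and the three nitrogens stand in a row. The formal charges of the diazo group are gone from the drawing.

Does anything enter or leave? Every atom of the reactant stands in the product, so the step is an isomerisation of one molecule, with no partner and no lost fragment.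

How high is the barrier to this ring closure? Each number in a solvent rests on single points at the gas-phase geometries, in electronic energy at B3LYP-D3(BJ)/def2-SVP, and is set against the gas phase; the barrier is counted from the minimum at the reactant end of the path; up to 0.5 kcal/mol counts as about the same. For the ring closure the calculation finds a barrier of 7.9 kcal/mol in the gas phase.

With the conductor-like model, acetonitrile lowers the barrier by 0.3 kcal/mol; toluene lowers it by 0.2 kcal/mol: both count as about the same as in the gas phase. With SMD, acetonitrile lowers the barrier by 0.9 kcal/mol; toluene lowers it by 0.9 kcal/mol. For toluene SMD leaves the barrier 0.7 kcal/mol below the conductor-like model's, the larger of the two gaps between the models.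

Charges are IAO charges. The labelled atoms are C5 with its ester group, C4, N2 with its cyclopropyl group, and the diazo nitrogens N7 and N9; N2-N7 forms among them, and the bond orders of C4-C5, N2-C4 and N9-N7 change. At the transition state the labelled atoms bear 0.24 e less charge, signs aside, than at the reactant end of the path. Of every 100 steps computed alike whose labelled atoms bear over 0.10 e less charge, signs aside, at the transition state, acetonitrile in the conductor-like model lowers the barrier in 31, leaves it about the same in 36 and raises it in 33: this step is one of the 36 with about the same barrier; in SMD acetonitrile lowers this step's barrier.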